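Two bonds have to be made in `[CH:2]#[N+:6][CH2-:7].CC(C)(C)[CH:8]=[C:5](C)C>>CC(C)(C)[C@H:8]1[CH:2]=[N:6][CH2:7][C:5]1(C)C`: C2-C8 and C7-C5. In the same step C8-C5 drops to a single bond, and C2-N6 drops from a triple to a double bond. The product, `CC(C)(C)[C@H:8]1[CH:2]=[N:6][CH2:7][C:5]1(C)C`, holds a five-membered ring closed by those two new bonds. C2 is the terminal carbon of `[CH:2]#[N+:6][CH2-:7]`, and C7 is its methylene end, with N6 between them. C5 carries two methyl groups, and C8 carries one hydrogen and the group that is varied here. The tert-butyl group of `C[C:5](C)=[CH:8]C(C)(C)C` is replaced in `C[C:5](C)=[CH:8]C(F)(F)F` by a trifluoromethyl group, and nothing else differs. The group sits on C8, one of the atoms that gains a bond. C5, the other carbon of the double bond, is next to C8.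

How high is the barrier in each member? How long is C2-C8, the bond at the changed carbon, at each transition state, and how long is C7-C5, the bond at the other carbon of the double bond? What charge sits on each reacting carbon?

The setting, unless another is named: electronic energy, ωB97M-V/def2-TZVP//B3LYP-D3(BJ)/def2-SVP, the gas phase, with a barrier measured from the separated molecules. As the calculation has it, from the trifluoromethyl member to the tert-butyl member the barrier in electronic energy above the separated molecules at ωB97M-V/def2-TZVP//B3LYP-D3(BJ)/def2-SVP in the gas phase goes up by 3.8 kcal/mol, from 7.8 kcal/mol to 11.6 kcal/mol.

The two transition states come next, each taken on its own terms. Charges are IAO charges and bond orders are Wiberg bond orders in the IAO basis, at B3LYP-D3(BJ)/def2-SVP. In the calculation, the transition state is early in both members. The bond at the changed carbon is the one to ask about now. For this new bond, C2-C8 at the transition state of the trifluoromethyl member, 2.42 Å, is shorter than that bond at the transition state of the tert-butyl member, 2.47 Å. At the other end of the forming ring, C7-C5 at the transition state of the tert-butyl member, 2.39 Å, is shorter than that bond at the transition state of the trifluoromethyl member, 2.46 Å. Within one structure, C7-C5 at the transition state of the trifluoromethyl member, 2.46 Å, is longer than C2-C8, 2.42 Å, while C7-C5 at the transition state of the tert-butyl member, 2.39 Å, is shorter than C2-C8, 2.47 Å. How far along is each bond? C7-C5 and C2-C8 are about equally far along at the transition state of the trifluoromethyl member, and at the transition state of the tert-butyl member, C7-C5 and C2-C8 are about equally far along.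

The charges on the four carbons that receive the new bonds come next. At the changed carbon, the charge on C8 at the transition state of the tert-butyl member, -0.15 e, is more positive than that at the transition state of the trifluoromethyl member, -0.23 e. At its new partner, the charge on C2 at the transition state of the trifluoromethyl member, -0.09 e, is more positive than that at the transition state of the tert-butyl member, -0.13 e. At the neighbouring carbon of the double bond, the charge on C5 at the transition state of the tert-butyl member, -0.01 e, is more negative than that at the transition state of the trifluoromethyl member, 0.02 e. At the methylene end, the charge on C7 at the transition state of the trifluoromethyl member, -0.24 e, and that at the transition state of the tert-butyl member, -0.22 e, are about the same.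

Where does the step end? In the calculation, the reaction energy in electronic energy between the separate, relaxed molecules of the two sides at ωB97M-V/def2-TZVP//B3LYP-D3(BJ)/def2-SVP in the gas phase for the trifluoromethyl member, -74.9 kcal/mol, is lower than that for the tert-butyl member, -73.6 kcal/mol. A second pair of barriers belongs here: the barrier in electronic energy above the separated molecules at B3LYP-D3(BJ)/def2-SVP in the gas phase for the trifluoromethyl member, 4.3 kcal/mol, is lower than that for the tert-butyl member, 8.7 kcal/mol.

Does the barrier go along with the C7-C5 distance at the transition state?

In this pair the lower barrier in electronic energy above the separated molecules at ωB97M-V/def2-TZVP//B3LYP-D3(BJ)/def2-SVP in the gas phase goes with the longer C7-C5 distance at the transition state.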